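The reactant end of the path holds two molecules, the nitrile sulfide `[S-][N+]#Cc1ccccc1` and the alkene `C=Cc1cccc(Cl)c1`. With every reacting atom labelled, the reaction as drawn is `c1ccc([C:8]#[N+:2][S-:4])cc1.Clc1cccc([CH:1]=[CH2:6])c1>>Clc1cccc([C@@H:1]2[S:4][N:2]=[C:8](c3ccccc3)[CH2:6]2)c1`. As drawn, from left to right, this step is a 1,3-dipolar cycloaddition of a nitrile sulfide to an alkene.

In the nitrile sulfide, C8 bears the phenyl ring and is triply bonded to N2. N2 carries a formal positive charge and is joined to S4, which carries a formal negative charge. In the alkene, C1 bears the chlorine-carrying benzene ring, C6 is the methylene end, and the two are doubly bonded.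

Two bonds form: C8-C6 and S4-C1. C8-N2, triple in the nitrile sulfide, is drawn double in the product, and C6-C1, double in the alkene, is drawn single there. The product, `Clc1cccc([C@H:1]2[CH2:6][C:8](c3ccccc3)=[N:2][S:4]2)c1`, holds a five-membered ring made of one sulfur, one nitrogen and three carbons. Read around that ring, S4 is joined to C1 and N2, C6 stands between C1 and C8, and C8 keeps its phenyl ring.

From here on the account needs energies and bond orders. Unless something else is named, barriers are counted from the complex of the two partners and given in electronic energy, in the gas phase, at B3LYP-D3(BJ)/def2-SVP. Bond orders are Wiberg bond orders in the IAO basis and charges are IAO charges.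

What distances and bond orders do C8-C6 and S4-C1 have on the climb? 25% of the way along the stretch of the path in which the bonds change, the electronic energy at B3LYP-D3(BJ)/def2-SVP in the gas phase lies 15.0 kcal/mol above the complex of the two partners; C8-C6 measures 2.34 Å (bond order 0.19), S4-C1 measures 2.92 Å (0.14).

Where on the path does the transition state for C8-C6 and S4-C1 lie? The transition state lies at 32% of the stretch of the path in which the bonds change.

How high is the barrier to closing C8-C6 and S4-C1? The calculation gives a barrier of 15.5 kcal/mol at B3LYP-D3(BJ)/def2-SVP in the gas phase, in electronic energy, above the complex of the two partners. Beside it stands a barrier of 18.2 kcal/mol at ωB97M-V/def2-TZVP//B3LYP-D3(BJ)/def2-SVP in the gas phase, in electronic energy, above the complex of the two partners.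

How far have C8-C6 and S4-C1 come at the transition state? At the transition state the two forming bonds stand, on average, at 25% of their change in bond order; under 40% counts as early and over 60% as late, so it is early; the per cent of the stretch measures something else, the place on the way. The path has a single stage.

What do C8-C6 and S4-C1 show past the transition state? 76% of the way along the stretch of the path in which the bonds change, the electronic energy at B3LYP-D3(BJ)/def2-SVP in the gas phase lies 9.9 kcal/mol below the complex of the two partners; C8-C6 measures 1.58 Å (bond order 0.93), S4-C1 measures 2.43 Å (0.66).

From the point at 76% of that stretch the energy has 19.7 kcal/mol yet to fall to the minimum at the product end of the path. The calculation assigns the step a -29.6 kcal/mol reaction energy at B3LYP-D3(BJ)/def2-SVP in the gas phase, in electronic energy, between the minima at the two ends of the path. This step's reaction energy is better taken from ωB97M-V/def2-TZVP, which on the same geometries gives -40.2 kcal/mol.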